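Look first at what sits on the reacting atoms. In the ring `[cH:8]1[cH:11][cH:4][n:3][n:9][cH:5]1`, C4 and C5 each carry one hydrogen, and each stands next to a ring nitrogen: C4 beside N3, C5 beside N9, with N3 and N9 bonded to each other. On the other side of the ring, C11 and C8 link C4 to C5. In the alkene `C/[CH:2]=[CH:6]/C`, C2 and C6 each carry one methyl group and one hydrogen. The two partners combine to `C[C@H:2]1[C@@H:4]2[CH:11]=[CH:8][C@@H:5]([N:9]=[N:3]2)[C@@H:6]1C`.

The step drawn here, read from left to right, is a Diels-Alder reaction of an azine with an alkene or allene.

What must change can be read off the drawing. Two bonds form, C4-C2 and C5-C6. C2-C6 drops to a single bond. N3-N9 rises to a double bond. C8-C11 rises to a double bond.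

What should the path look like? The forecaster reasoned that the two ends of each partner were equivalent. With no bias to stagger them, the two new bonds should form in step. The path should then pass one transition state in a single stage. The forecaster argued that giving up the aromatic ring would push the barrier up, and that an alkene with no activating acceptor would be a weak match, though it was mistaken to look for an acceptor: toward this electron-poor azine, an alkene is activated by a donor. It expected a late transition state, because the step should trade an aromatic ring for a bridged bicycle.

Unless something else is named, an energy here is an electronic energy at B3LYP-D3(BJ)/def2-SVP in the gas phase and a barrier is counted from the complex of the two partners. By bond order is meant the Wiberg bond order in the IAO basis.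

How long are C4-C2 and C5-C6 on the way up? 24% into the stretch of the path in which the bonds change, the electronic energy at B3LYP-D3(BJ)/def2-SVP in the gas phase stands at 22.2 kcal/mol above the complex of the two partners; C4-C2 is 2.41 Å long (bond order 0.14), C5-C6 is 2.41 Å long (0.14).

Where does the transition state lie? 53% of the stretch of the path in which the bonds change lies before the transition state. The blind forecast that the transition state would be late does not hold: judged by how far the bond changes have come at the transition state, 45% on average (under 40% early, over 60% late), the transition state is central; the per cent of the stretch says where it lies on the way, which is another measure.

How high is it? The calculation finds a barrier of 31.3 kcal/mol above the complex of the two partners, in electronic energy at ωB97M-V/def2-TZVP//B3LYP-D3(BJ)/def2-SVP in the gas phase. Beside it stands a barrier of 29.8 kcal/mol above the complex of the two partners, in electronic energy at B3LYP-D3(BJ)/def2-SVP in the gas phase. The blind forecast of 34.0 kcal/mol for the barrier in electronic energy above the complex of the two partners at B3LYP-D3(BJ)/def2-SVP in the gas phase proved 4.2 kcal/mol too high.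

Do the two new bonds change together or one after the other? The blind forecast that the two bonds would change together along the path holds: along the path C5-C6 and C4-C2 change together.

As for the shape of the path, the forecast that the path would run in one stage holds: the path has a single stage.

How long are C4-C2 and C5-C6 on the way down? 97% into the stretch of the path in which the bonds change, the electronic energy at B3LYP-D3(BJ)/def2-SVP in the gas phase stands at 4.7 kcal/mol above the complex of the two partners; C4-C2 is 1.69 Å long (bond order 0.88), C5-C6 is 1.68 Å long (0.88).

At 97% of that stretch the path is not yet at its end: the energy there lies 6.7 kcal/mol above the minimum at the product end of the path. The whole step comes to a reaction energy of -2.0 kcal/mol between the minima at the two ends of the path, in electronic energy at B3LYP-D3(BJ)/def2-SVP in the gas phase. This step's reaction energy is better taken from ωB97M-V/def2-TZVP, which on the same geometries gives -8.0 kcal/mol.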